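What could the forecaster see, and what could it not? It saw the structures, the bonds that change, the level and the medium; it saw no number from the calculation. The reaction as drawn is `C/N=[C:6](/C)[C:9](=[C:3](C)C)[NH2:1]>>C/N=[C:6](/C)[C:3](C)(C)[C-:9]=[NH2+:1]`. C9 carries the amino nitrogen N1 and a double bond to C3, which bears two methyl groups. C6, the imine carbon, is bonded to C9. On the right of the arrow C6 sits on C3, now a saturated carbon that keeps its two methyl groups, and C9 is drawn with a negative charge and N1 with a positive one. So C6-C3 forms and C9-C6 breaks in the same step, while C9-N1 gains double-bond character and C9-C3 drops to a single bond.

What has to be known? How high the climb is, how long the two carbon-carbon contacts are at the top, and which end of the path the top resembles. From the structures alone, an argument has to carry all three.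

The forecaster reasoned that C6 takes its bonding pair along and leaves C9 carbon-anionic, a mistaken link, since losing that pair alone would leave C9 positive; the drawn anion then needs the C9-C3 π pair and the N1 lone pair to shift toward C9. The forecaster judged the two methyl groups on C3 too weak as donors to help that anion, on the mistaken premise that donors stabilize a carbanion, when in fact acceptors do. It thought the imine group would be insulated from C9 by a saturated carbon. The forecaster pictured the reactant as a conjugated enamine with its amino lone pair delocalized. The forecaster concluded that the step would be strongly uphill and that the transition state should lie close to the product. Charge should be largely separated by then, and C6 should be nearly bonded to C3. It pictured C6 bridging the former double bond in a three-membered arrangement. The forecaster expected the forming C6-C3 contact to be the shorter of the two partial bonds, and that would mark a late transition state. The forecaster expected the barrier to pay for three things: breaking a conjugated carbon-carbon bond, passing a bridged geometry and generating a zwitterion in the gas phase.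

Now the test of each item. What follows is electronic energy at ωB97M-V/def2-TZVP on geometries from B3LYP-D3(BJ)/def2-SVP in the gas phase wherever nothing else is named, with each barrier counted from the minimum at the reactant end of the path. Does the climb pass through any resting point on the way? The path runs in one stage. How high is the top? The calculation gives a barrier in electronic energy above the minimum at the reactant end of the path at ωB97M-V/def2-TZVP//B3LYP-D3(BJ)/def2-SVP in the gas phase that comes to 64.2 kcal/mol. The blind forecast of 56.0 kcal/mol for the barrier in electronic energy above the minimum at the reactant end of the path at ωB97M-V/def2-TZVP//B3LYP-D3(BJ)/def2-SVP in the gas phase came out 8.2 kcal/mol too low. And what separates the two ends of the path? The computed gap is a 35.4 kcal/mol reaction energy in electronic energy between the minima at the two ends of the path at ωB97M-V/def2-TZVP//B3LYP-D3(BJ)/def2-SVP in the gas phase.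

Next come the distances, and a distance needs a reference. The breaking bond offers one, with C9-C6 at 1.51 Å at the reactant end of the path, and the forming bond the other, with C6-C3 at 1.55 Å at the product end of the path. For the forming bond the optimised structure has C6-C3 at 1.85 Å at the transition state. The forecast of 1.85 Å for C6-C3 came out exactly right, which counts as a hit. For the breaking bond the calculation finds C9-C6 at 1.82 Å. The forecast of 2.10 Å for C9-C6 came out 0.28 Å too long. Side by side, C6-C3 at the transition state, 1.85 Å, and C9-C6, 1.82 Å, are about the same.

Distances are one measure of these bonds, and a second one needs a definition: by bond order is meant the Wiberg bond order in the IAO basis, by charge the IAO charge, at B3LYP-D3(BJ)/def2-SVP. The two carbon-carbon contacts carry a C6-C3 bond order of 0.52 at the transition state and a C9-C6 bond order of 0.51. The other two bonds at C9 carry a C9-N1 bond order of 1.35 and a C9-C3 bond order of 1.26. What do the three carbons carry? The calculation sets 0.05 e on C9 at the reactant end of the path against -0.14 e on C9 at the transition state. The next pair is 0.16 e on C6 at the reactant end of the path against 0.18 e on C6 at the transition state. The last pair is -0.06 e on C3 at the reactant end of the path against 0.03 e on C3 at the transition state.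

Which end of the path, then, does the top resemble? C6-C3 stands at 55% of its change in bond order, and C9-C6 stands at 48% of its change in bond order. On average the two forming and breaking bonds stand at 52% of their change in bond order. The blind forecast that the transition state would be late does not hold: the transition state is central.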